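`N#C[C:1]#[N+:6][O-:4].CO[C:2]1=[CH:8]CCCC1=O`

What has to be known here, and what can simply be read off the drawing? Start with the ring of five atoms in which the bonds change: C1, N6 and O4 from one partner, C2 and C8 from the other. The first partner is `N#C[C:1]#[N+:6][O-:4]`, a chain in which a cyano group sits on C1, C1 is drawn with a triple bond to N6, N6 bears a formal positive charge and O4 a formal negative one. The second partner is `CO[C:2]1=[CH:8]CCCC1=O`, a six-membered carbon ring with a keto group. In it C2 carries a methoxy group and stands next to the carbonyl carbon, while C8 carries a hydrogen. The product is `CO[C@:2]12C(=O)CCC[C@H:8]1[O:4][N:6]=[C:1]2C#N`.

The drawing settles which bonds are involved. C1-C2 forms, and O4-C8 forms, so a new ring closes onto the old one. C2-C8 drops to a single bond. In the product C1 and N6 are drawn with a double bond between them, and the formal charges are gone.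

The drawing leaves three things open. Where on the path does the energy reach its top, and how high is that top? How long are the two new bonds on the reactant side of the stretch, and how long at its product end? Do the two bonds change together or one after the other?

Two conventions are needed in advance of any number. For the energies, what follows is electronic energy at B3LYP-D3(BJ)/def2-SVP in the gas phase wherever nothing else is named, with each barrier counted from the complex of the two partners. For the bonds, the bond orders are of Wiberg's kind, in the IAO basis.

Now to the reactant side of the path. The things to look at there are the two gaps across which the partners must join, carbon to carbon and oxygen to carbon. The calculation finds that at 26% of the stretch of the path in which the bonds change the electronic energy at B3LYP-D3(BJ)/def2-SVP in the gas phase is 15.6 kcal/mol above the complex of the two partners, with C1-C2 at 2.41 Å (bond order 0.17), O4-C8 at 2.27 Å (0.20).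

How high is the top itself? The path's own maximum is a barrier in electronic energy above the complex of the two partners at B3LYP-D3(BJ)/def2-SVP in the gas phase that comes to 15.9 kcal/mol. A sceptic asks at once whether a second method, applied to the same geometry, returns the same figure; there one gets a barrier in electronic energy above the complex of the two partners at ωB97M-V/def2-TZVP//B3LYP-D3(BJ)/def2-SVP in the gas phase that comes to 18.9 kcal/mol. As to where that top lies, the transition state comes at 32% of the stretch of the path in which the bonds change.

Next, the product end. What to look at now is the same pair of contacts, and where the energy stands relative to the starting complex. In the computed path, at 98% of the stretch of the path in which the bonds change the electronic energy at B3LYP-D3(BJ)/def2-SVP in the gas phase is 21.1 kcal/mol below the complex of the two partners, with C1-C2 at 1.66 Å (bond order 0.85), O4-C8 at 1.54 Å (0.85).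

One question remains, that of sequence. The two ends of the three-atom chain meet two different carbons, one bearing a methoxy group and one bearing a hydrogen. Does one of the contacts run in front of the other? On this the bond orders decide: along the path O4-C8 and C1-C2 change together.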